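Of the bonds to be made and broken in `N#C[C:10]1=[C:6](C#N)[C@H:3]2[CH2:1][CH2:4][C@@H:9]1[CH:5]=[C:7]2c1ccc(Cl)cc1>>N#C[c:10]1[c:6](C#N)[cH:3][c:7](-c2ccc(Cl)cc2)[cH:5][cH:9]1.[CH2:1]=[CH2:4]`, two are lost outright: C3-C1 and C9-C4. As drawn, from left to right, this step is a retro-Diels-Alder loss of an alkene from a bicyclooctadiene to an arene. The reactant is a neutral bridged bicycle with two bridgehead carbons, C3 and C9, each bearing one hydrogen. Three bridges join these bridgeheads. One is saturated: C3 is bonded to the methylene carbon C1, C9 to the methylene carbon C4, and C1 and C4 are bonded to each other. Another runs from C3 through C6 and C10 to C9; C6 and C10 are joined by a double bond, and each bears a cyano group. The remaining bridge runs from C3 through C7 and C5 to C9; C7 and C5 are joined by a double bond, C7 bears a para-chlorophenyl group, and C5 bears one hydrogen. The two unsaturated bridges and the bridgeheads make up a six-membered ring as drawn, with the atoms C3, C6, C10, C9, C5 and C7 in that sequence. With C3-C1 and C9-C4 broken, the two methylene carbons leave as ethene, and C4-C1 rises to a double bond. In the six-membered ring, C3-C6, C3-C7, C10-C9 and C9-C5 gain double-bond character, while C6-C10 and C5-C7 drop from localised double bonds to bonds of the ring. What is new in the larger product is a benzene ring, with its two cyano groups on neighbouring atoms and the para-chlorophenyl group on C7, para to C10; C3, C5 and C9 each bear one hydrogen. Counted from the reactant at its lowest located minimum: electronic energies, gas phase, geometries from B3LYP-D3(BJ)/def2-SVP throughout. At B3LYP-D3(BJ)/def2-SVP this step's barrier is 30.9 kcal/mol, at ωB97M-V/def2-TZVP 36.7 kcal/mol: a move by +5.8 kcal/mol. The class's own record, 78 steps computed alike: a median move of +6.8 kcal/mol, eight of ten from +6.0 kcal/mol to +8.0 kcal/mol: this step lies under the lower end of that span. In eight of ten or more of these steps the class's median, added to the barrier at B3LYP-D3(BJ)/def2-SVP, gave the barrier at ωB97M-V/def2-TZVP to within 1.2 kcal/mol: on a next step of the class computed alike allow for that much. On this step itself 30.9 kcal/mol with the median added gives 37.7 kcal/mol, 1.0 kcal/mol from the 36.7 kcal/mol at ωB97M-V/def2-TZVP: within that allowance.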